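Two new bonds have to be made in `CC(=O)[C:4]#[N+:2][O-:8].C[CH:9]=[O:5]>>CC(=O)[C:4]1=[N:2][O:8][C@@H:9](C)[O:5]1`: C4-O5 and O8-C9. We read the left side of the board. C4 carries the acetyl group and is joined to N2 by a triple bond, N2 holds O8, and the formal charges sit on N2 and O8. The other molecule brings O5 double-bonded to C9, with a methyl group on C9. No atoms that are joined on the left come apart on the right. C4-N2 is drawn triple on the left and double on the right, and O5-C9 drops to a single bond. The new ring has five atoms: C4, N2, O8, C9 and O5. As drawn, from left to right, this step is a 1,3-dipolar cycloaddition of a nitrile oxide to a carbonyl group.

We have questions for the calculation. How high is the saddle point of this step? Counted from where? What happens to that height when we change the method on the same geometries, and when we surround the molecules with a continuum solvent?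

Here the level is ωB97M-V/def2-TZVP//B3LYP-D3(BJ)/def2-SVP in the gas phase, energies are told in electronic energy and a barrier is measured from the separated molecules, save where something else is named. For our saddle point the calculation gives a barrier of 11.0 kcal/mol in electronic energy above the separated molecules at ωB97M-V/def2-TZVP//B3LYP-D3(BJ)/def2-SVP in the gas phase.

That count begins with the two molecules apart. The two partners also settle into a complex, a minimum at the reactant end of the path, and that minimum is a starting point of its own. Seen from that minimum, the same saddle point carries a barrier of 17.8 kcal/mol in electronic energy above the complex of the two partners at ωB97M-V/def2-TZVP//B3LYP-D3(BJ)/def2-SVP in the gas phase.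

How far apart do the two zeros lie at the method of the geometries? Counted from the complex of the two partners the barrier in electronic energy at B3LYP-D3(BJ)/def2-SVP in the gas phase is 8.1 kcal/mol higher than counted from the separated molecules. The depth of the complex is no sharp number here: in a double-zeta basis close partners borrow each other's basis functions, and that lowers both the complex and the transition state by a few kcal/mol against the separated molecules.

Now we keep every geometry as it stands and change only the method behind the energy. The barrier in electronic energy above the separated molecules in the gas phase, always with the saddle point and the minima on both sides as optimised at B3LYP-D3(BJ)/def2-SVP, comes to 8.5 kcal/mol at B3LYP-D3(BJ)/def2-SVP, 13.5 kcal/mol at ωB97X-D/6-311+G(d,p), 11.8 kcal/mol at ωB97X-D/def2-SVP, 14.8 kcal/mol at ωB97X-D/def2-TZVP and 11.0 kcal/mol at ωB97M-V/def2-TZVP.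

We take three of those entries one by one against the method of the geometries. Going from B3LYP-D3(BJ)/def2-SVP to ωB97X-D/def2-SVP//B3LYP-D3(BJ)/def2-SVP, in electronic energy in the gas phase, raises the barrier, counted from the separated molecules, by 3.3 kcal/mol. Changing the basis set under that functional, going from B3LYP-D3(BJ)/def2-SVP to ωB97X-D/def2-TZVP//B3LYP-D3(BJ)/def2-SVP, in electronic energy in the gas phase, raises the barrier, counted from the separated molecules, by 6.3 kcal/mol. The third basis set brings its own shift: going from B3LYP-D3(BJ)/def2-SVP to ωB97X-D/6-311+G(d,p)//B3LYP-D3(BJ)/def2-SVP, in electronic energy in the gas phase, raises the barrier, counted from the separated molecules, by 5.0 kcal/mol.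

Last comes the medium around the molecules. At B3LYP-D3(BJ)/def2-SVP, in electronic energy, a conductor-like polarizable continuum model of toluene in place of the gas phase raises the barrier, counted from the separated molecules, by 1.9 kcal/mol, and at B3LYP-D3(BJ)/def2-SVP, in electronic energy, the SMD (solvation model based on density) continuum model of toluene in place of the gas phase raises the barrier, counted from the separated molecules, by 2.4 kcal/mol. We turn to the other solvent on the board. At B3LYP-D3(BJ)/def2-SVP, in electronic energy, a conductor-like polarizable continuum model of acetonitrile in place of the gas phase raises the barrier, counted from the separated molecules, by 3.6 kcal/mol, and at B3LYP-D3(BJ)/def2-SVP, in electronic energy, the SMD (solvation model based on density) continuum model of acetonitrile in place of the gas phase raises the barrier, counted from the separated molecules, by 3.3 kcal/mol.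

Where does the step lead? The ring closes with a -32.0 kcal/mol reaction energy in electronic energy between the minima at the two ends of the path at ωB97M-V/def2-TZVP//B3LYP-D3(BJ)/def2-SVP in the gas phase. The same path carries a -23.6 kcal/mol reaction energy in electronic energy between the minima at the two ends of the path at B3LYP-D3(BJ)/def2-SVP in the gas phase.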